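What does "the barrier" mean when this sultine loses sulfur dioxide, and how high is it?

Take the step as drawn, `O=[S@:6]1[CH2:8][C:3](c2ccncc2)=[CH:9][CH2:5][O:4]1>>O=[S:6]=[O:4].c1cc([C:3](=[CH2:8])[CH:9]=[CH2:5])ccn1`, and look at what sits on its reacting atoms. C3 carries a pyridyl ring and is double-bonded to C9. C8 and C5 are both methylene groups. C8 is attached to S6, which also carries an oxygen outside the ring. O4 joins S6 to C5, and this closes a six-membered ring of S6, C8, C3, C9, C5 and O4.

The step drawn here, read from left to right, is a retro-hetero-Diels-Alder loss of sulfur dioxide from a sultine to a diene.

Two bonds break, C8-S6 and C5-O4. C3-C9 drops to a single bond, C8-C3 and C9-C5 each rise to a double bond, and O4-S6 rises to a double bond.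

What could one foresee from these structures alone? The forecaster reasoned that the pyridyl ring would stabilise the growing diene by conjugation. The forecaster thought this would ease the barrier somewhat, since the transition state should already have partial diene character. It judged the carbon-sulfur bond to be weak, and it expected that weakness to ease the fragmentation. The forecaster reasoned that opening the ring would supply little driving force. It expected the products to lie above the reactant. It also expected the conjugated diene to limit that climb.

Now we need one convention: barriers are counted from the reactant at its lowest located minimum; unless something else is named they are given in electronic energy, in the gas phase, at ωB97M-V/def2-TZVP//B3LYP-D3(BJ)/def2-SVP.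

Your question then has four answers for one saddle point: on the geometries optimised at B3LYP-D3(BJ)/def2-SVP, the saddle point's and those of the minima on both sides, the barrier in electronic energy above the reactant at its lowest located minimum in the gas phase comes to 21.5 kcal/mol at B3LYP-D3(BJ)/def2-SVP, 30.6 kcal/mol at M06-2X/6-31G(d), 27.3 kcal/mol at PBE0-D3(BJ)/def2-SVP and 25.9 kcal/mol at ωB97M-V/def2-TZVP. The last of those is the height that our convention names. On that height, the blind forecast of 25.0 kcal/mol for the barrier in electronic energy above the reactant at its lowest located minimum at ωB97M-V/def2-TZVP//B3LYP-D3(BJ)/def2-SVP in the gas phase was 0.9 kcal/mol too low, which counts as a hit.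

Two of the other levels can be set directly against the level of the geometries. Set against B3LYP-D3(BJ)/def2-SVP, M06-2X/6-31G(d)//B3LYP-D3(BJ)/def2-SVP raises the barrier, counted from the reactant at its lowest located minimum, by 9.1 kcal/mol, both in electronic energy in the gas phase. In the same way, set against B3LYP-D3(BJ)/def2-SVP, PBE0-D3(BJ)/def2-SVP//B3LYP-D3(BJ)/def2-SVP raises the barrier, counted from the reactant at its lowest located minimum, by 5.8 kcal/mol, both in electronic energy in the gas phase.

Solvent comes last, in two media with two continuum models each. Going from the gas phase to a conductor-like polarizable continuum model of acetonitrile at B3LYP-D3(BJ)/def2-SVP, in electronic energy, moves the barrier, counted from the reactant at its lowest located minimum, by 0.4 kcal/mol, which counts as about the same. Likewise, going from the gas phase to the SMD (solvation model based on density) continuum model of acetonitrile at B3LYP-D3(BJ)/def2-SVP, in electronic energy, moves the barrier, counted from the reactant at its lowest located minimum, by 0.6 kcal/mol, which counts as about the same. The second medium gets the same treatment. Going from the gas phase to a conductor-like polarizable continuum model of toluene at B3LYP-D3(BJ)/def2-SVP, in electronic energy, moves the barrier, counted from the reactant at its lowest located minimum, by 0.2 kcal/mol, which counts as about the same. Likewise, going from the gas phase to the SMD (solvation model based on density) continuum model of toluene at B3LYP-D3(BJ)/def2-SVP, in electronic energy, moves the barrier, counted from the reactant at its lowest located minimum, by 0.4 kcal/mol, which counts as about the same.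

Where does the step lead? The path ends with a reaction energy in electronic energy between the minima at the two ends of the path at ωB97M-V/def2-TZVP//B3LYP-D3(BJ)/def2-SVP in the gas phase that comes to 5.4 kcal/mol. The step also shows a reaction energy in electronic energy between the minima at the two ends of the path at B3LYP-D3(BJ)/def2-SVP in the gas phase that comes to 7.7 kcal/mol. The separated fragments have a reaction energy in electronic energy between the separate, relaxed molecules of the two sides at ωB97M-V/def2-TZVP//B3LYP-D3(BJ)/def2-SVP in the gas phase that comes to 9.9 kcal/mol. The blind forecast of 10.0 kcal/mol for the reaction energy in electronic energy between the separate, relaxed molecules of the two sides at ωB97M-V/def2-TZVP//B3LYP-D3(BJ)/def2-SVP in the gas phase was 0.1 kcal/mol too high, which counts as a hit. This step's numbers are for its exo transition state, which lies above the endo one.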